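`COC(C[CH2:7][C:4](=O)[N:6]=[N+:2]=[N-:1])OC>>COC(C[CH2:7][N:6]=[C:4]=O)OC.[N:2]#[N:1]` and `CN(C)C(=O)C[CH2:7][C:4](=O)[N:6]=[N+:2]=[N-:1]>>CN(C)C(=O)C[CH2:7][N:6]=[C:4]=O.[N:2]#[N:1]`. Taken from left to right as drawn, each of the two reactions is a Curtius rearrangement.

The single change between the two structures: the dimethoxymethyl member carries a dimethoxymethyl group at the end of its chain, and the dimethylcarbamoyl member carries a dimethylcarbamoyl group there. Left-hand side of each reaction: one molecule, an acyl azide. C4 bears a carbonyl oxygen and is bonded to the chain carbon C7 and to N6, and N6, N2 and N1 make up the azide. Right-hand side of each: two molecules, an isocyanate and dinitrogen. In the isocyanate, N6 is bonded to C7 and to C4; the dinitrogen consists of N2 and N1. Now the bonds, told once, since both members share these changes. C7-N6 is a new bond on the right-hand side. C7-C4 breaks, and N6-N2 breaks. C4-N6 rises to a double bond, and N2-N1 rises to a triple bond. Note on the changed group: on both sides of each reaction it stands on an unlabelled methylene carbon, and that methylene carbon is bonded to C7. The group sits on no atom whose bonds change and next to none; one methylene carbon lies between it and C7.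

For both members the reaction energy is taken between the separate, relaxed molecules of the two sides, right-hand side less left-hand side; the four reaction energies are electronic energies, computed at B3LYP-D3(BJ)/def2-SVP; lower means more negative or less positive, and a lower member is named only where the two differ by more than 1.0 kcal/mol; reactants and products keep their gas-phase structures, and the solvent model is applied to these in a single-point calculation. In the gas phase the reaction energy of the dimethoxymethyl member is -44.0 kcal/mol and that of the dimethylcarbamoyl member -42.4 kcal/mol: a difference of 1.6 kcal/mol, and the dimethoxymethyl member lies lower. In a conductor-like polarizable continuum model of acetonitrile, -43.5 kcal/mol is computed as the reaction energy of the dimethoxymethyl member, -42.2 kcal/mol as that of the dimethylcarbamoyl member: the dimethoxymethyl member is lower in reaction energy by 1.3 kcal/mol. The difference, the dimethylcarbamoyl member's reaction energy less the dimethoxymethyl member's, is what a formal exchange would cost or give: the dimethylcarbamoyl member's reaction forwards together with the dimethoxymethyl member's backwards. On going from the gas phase to the conductor-like model of acetonitrile the reaction energy of the dimethoxymethyl member shifts by +0.5 kcal/mol, the one of the dimethylcarbamoyl member by +0.2 kcal/mol: the difference goes from +1.6 kcal/mol to +1.3 kcal/mol, a change of 0.3 kcal/mol. The count for this class covers 297 pairs built from 203 reactions: the median sizes are 0.6 kcal/mol for the shift of a reaction energy and 0.4 kcal/mol for the change of a difference; in eight pairs out of ten the change stays at 0.9 kcal/mol or less; of 148 pairs with a lower member in the gas phase, that member is still the lower in the conductor-like model of acetonitrile in 124, the other one in none, and the call is too close in 24; this pair was itself counted for the class. If a further pair from the class is to be judged, the difference in the conductor-like model of acetonitrile can be put equal to the one in the gas phase, a rule that is off by 0.9 kcal/mol or less eight times out of ten; the lower member stays the lower in 124 of 148 pairs that can be ranked; a difference changes by 0.4 kcal/mol in the median, a reaction energy on its own shifts by 0.6 kcal/mol: more, though not twice as much; the counts compare one setting with the other and give no verdict on the continuum model. Carried over unchanged, this pair's difference would be off by 0.3 kcal/mol, within the 0.9 kcal/mol allowed; and the dimethoxymethyl member keeps the lower reaction energy from the gas phase to the conductor-like model of acetonitrile.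

How often such an estimate holds was counted on some computed cases of the class; for further cases it may hold less often.

With the geometries unchanged, a better level, ωB97M-V/def2-TZVP, gives gas-phase reaction energies of -51.9 kcal/mol for the dimethoxymethyl member and -51.5 kcal/mol for the dimethylcarbamoyl member. By those values the two reaction energies are too close to rank. In acetonitrile, by the same solvent shifts as above, they become -51.4 kcal/mol for the dimethoxymethyl member and -51.3 kcal/mol for the dimethylcarbamoyl member, so there the two reaction energies are too close to rank.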